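Both reactions join a diene to the alkene `[CH2:3]=[CH:1]C(=O)OCC#N`, which carries an ester group on C1, and that ester group ends in a cyano group. The diene is `[CH2:8]=[CH:6][C:2](=[CH2:4])C(F)(F)F` in the trifluoromethyl member and `[CH2:8]=[CH:6][C:2](=[CH2:4])C` in the methyl member. The group on C2 changes, and nothing else does.

Where does that group sit relative to the reacting atoms? C2 itself forms no new bond, but it stands next to C4, and C4-C1 forms. At the other end of the diene, C8-C3 forms. The product has a ring of six atoms in which C4 stands between C2 and C1.

What should the group on C2 do to the barrier? The forecaster reasoned that the alkene partner would be electron-poor and that the barrier would depend on how well the diene could donate electrons to it. A methyl group should be a weak donor and should strengthen this match. A trifluoromethyl group should pull density out of the diene and lower its filled frontier orbital. The forecaster argued that two electron-poor partners would match poorly. The forecaster concluded that the methyl member would have the lower barrier, and it guessed the size of the gap between the two.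

The level is ωB97M-V/def2-TZVP//B3LYP-D3(BJ)/def2-SVP in the gas phase and the energies are given in electronic energy, unless something else is named; a barrier is counted from the separated molecules. On the order of the two members, the blind forecast that the methyl member would have the lower barrier does not hold: the barrier in electronic energy above the separated molecules at ωB97M-V/def2-TZVP//B3LYP-D3(BJ)/def2-SVP in the gas phase for the trifluoromethyl member, 13.5 kcal/mol, is lower than that for the methyl member, 14.6 kcal/mol. The blind forecast of 3.0 kcal/mol for the gap by which the methyl member would lie below the other, both barriers taken in electronic energy above the separated molecules at ωB97M-V/def2-TZVP//B3LYP-D3(BJ)/def2-SVP in the gas phase, came out 4.1 kcal/mol too large. In the calculation, the barrier in electronic energy above the separated molecules at ωB97M-V/def2-TZVP//B3LYP-D3(BJ)/def2-SVP in the gas phase of the trifluoromethyl member lies 1.1 kcal/mol below that of the methyl member.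

What do the two transition states look like? In both members the reacting atoms form a ring of six atoms, endo, with the ester carbonyl group s-cis to the reacting C1-C3 double bond. The group stands on C2, next to C4. The bond to ask about is C4-C1, and then C8-C3.

The bond orders are of Wiberg's kind, in the IAO basis and the charges are IAO charges, at B3LYP-D3(BJ)/def2-SVP. Beginning with progress and charge, the two members are about the same in the mean share of their change in bond order that the two forming bonds have made, the charge on C8, the charge on C4, the charge on C3 and the charge on C1, all at the transition state. Along the path, the transition state is early in both members. Within the methyl member's pair of forming bonds, at the transition state of the methyl member, C4-C1 is less advanced than C8-C3.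

How evenly do the two bonds change? The synchronicity at the transition state of the trifluoromethyl member, 0.80, is larger than that at the transition state of the methyl member, 0.70.

Where does the step end? The reaction energy in electronic energy between the separate, relaxed molecules of the two sides at ωB97M-V/def2-TZVP//B3LYP-D3(BJ)/def2-SVP in the gas phase for the trifluoromethyl member, -50.6 kcal/mol, is lower than that for the methyl member, -47.7 kcal/mol.

Beside these stands a second pair of barriers, taken on the same structures: the barrier in electronic energy above the separated molecules at B3LYP-D3(BJ)/def2-SVP in the gas phase for the methyl member, 6.5 kcal/mol, and that for the trifluoromethyl member, 6.0 kcal/mol, are about the same.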